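A: Start with the reactant as drawn, `C[C@@H:4](c1ccc(F)cc1)/[CH:3]=[CH:2]\[CH:6]=[CH2:9]`. C4 is a saturated carbon that carries a methyl group, a para-fluorophenyl ring, the hydrogen H4 and the chain carbon C3. From C3 the chain runs through C2 and C6 to the terminal methylene carbon C9.

B: And the product?

A: `C/[C:4](c1ccc(F)cc1)=[CH:3]/[CH:2]=[CH:6]\[CH3:9]`. The former H4 now sits on C9, which has become a methyl end, and C4 is an alkene carbon attached directly to the aryl ring.

B: Then list the changes.

A: H4-C4 breaks and H4-C9 forms. In the drawing C4-C3 rises to a double bond and C2-C6 rises to a double bond. C3-C2 drops to a single bond and C6-C9 drops to a single bond.

B: What would one say from the structures alone?

A: The forecaster pictured a cyclic shift of the hydrogen across the cis diene, with one saddle point and no intermediate, and so it expected a path in one stage. The forecaster reasoned that the hydrogen on C4 is tertiary, benzylic and allylic, so its bond should be weak. It thought that the aryl ring would spread out whatever radical character develops on C4. It also expected the product to gain from conjugation with the ring. Both effects, the forecaster argued, should bring the barrier below that of an unsubstituted pentadiene shift.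

B: And the timing of the two bonds to hydrogen?

A: The forecaster thought that C4 would give up H4 readily, so the breaking should run ahead of the forming. It still expected the two changes to overlap and the transition state to be central.

B: Now the path. We need conventions for energies and for bond orders.

A: For the energies, the level is B3LYP-D3(BJ)/def2-SVP in the gas phase and the energies are given in electronic energy, unless something else is named; a barrier is counted from the minimum at the reactant end of the path. For the bonds, by bond order is meant the Wiberg bond order in the IAO basis.

B: Where does H4 stand on the reactant side of the climb?

A: 25% into the stretch of the path in which the bonds change, the electronic energy at B3LYP-D3(BJ)/def2-SVP in the gas phase stands at 18.6 kcal/mol above the minimum at the reactant end of the path; H4-C9 is 1.85 Å long (bond order 0.10), H4-C4 is 1.13 Å long (0.81).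

B: Next I would look at the top, where H4 lies between its two carbons. How high is it?

A: The saddle point of this path corresponds to a barrier in electronic energy above the minimum at the reactant end of the path at B3LYP-D3(BJ)/def2-SVP in the gas phase that comes to 30.8 kcal/mol. A single-point energy on the same geometry gives a barrier in electronic energy above the minimum at the reactant end of the path at ωB97M-V/def2-TZVP//B3LYP-D3(BJ)/def2-SVP in the gas phase that comes to 35.7 kcal/mol.

B: How does that sit against the blind number?

A: The blind forecast of 31.0 kcal/mol for the barrier in electronic energy above the minimum at the reactant end of the path at B3LYP-D3(BJ)/def2-SVP in the gas phase came out 0.2 kcal/mol too high, which counts as a hit.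

B: And where along the bond changes is that summit?

A: On the position, the blind forecast that the transition state would be central holds: judged by how far the bond changes have come, the transition state is central.

B: Is there any plateau or second rise on the way?

A: As to the shape of the profile, the forecast that the path would run in one stage holds: the path runs in one stage.

B: Which of the two bonds to H4 moves first?

A: Concerning the sequence, the forecast that H4-C4 would change before H4-C9 along the path does not hold: along the path H4-C4 and H4-C9 change together.

B: Then show me the product side, so I can look at the same two distances once H4 has crossed.

A: 73% into the stretch of the path in which the bonds change, the electronic energy at B3LYP-D3(BJ)/def2-SVP in the gas phase stands at 21.4 kcal/mol above the minimum at the reactant end of the path; H4-C9 is 1.15 Å long (bond order 0.80), H4-C4 is 1.79 Å long (0.13).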